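What is the barrier of the step `c1ccc([N+](=O)[O-])cc1Cn1c2[c:6](nc(nc2nc1)N)[O-:8].C[CH2:1][Br:3]>>c1c(cccc1Cn1cnc2c1[c:6](nc(N)n2)[O:8][CH2:1]C)[N+]([O-])=O.[Br-:3]`, and which numbers can stand for it?

The bond O8-C1 forms and the bond C1-Br3 breaks. In the substrate `c1(Cn2c3c(nc2)nc(N)n[c:6]3[O-:8])cc([N+]([O-])=O)ccc1`, O8 carries the negative charge as drawn and is bonded to C6 of the ring. In the bromoethane `C[CH2:1][Br:3]`, C1 is the methylene carbon and bears Br3. In the product `c1c(Cn2cnc3c2[c:6](nc(n3)N)[O:8][CH2:1]C)cc(cc1)[N+](=O)[O-]`, O8 joins C6 to the ethyl group, and Br3 stands alone as the anion `[Br-]`.

The change drawn is a halide displacement at carbon by an aryloxide.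

Three questions are open. How high is the saddle point? How far does that number move when the kind of energy changes? How far does it move when the zero of the count changes?

For the figures, gas-phase electronic energy is meant, counted from the separate molecules, except where stated. Behind both geometries and energies stands a neural network potential, OrbMol v2.

This step has a 6.5 kcal/mol barrier, in electronic energy, above the separate molecules. The path began from a single initial conformer.

Next comes the kind of energy. The treatment of low modes after Grimme gives each vibration an entropy between that of a harmonic oscillator and that of a free rotor, closer to the rotor the softer the vibration, while zero-point energy and enthalpy stay harmonic. Turning to free energy, free energy (low modes treated after Grimme, 1 atm and 298 K) in place of electronic energy lifts the barrier from the separated molecules by 12.7 kcal/mol. In that kind of energy the step has a 19.2 kcal/mol barrier, in free energy, above the isolated molecules.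

Last comes the zero. Two partners offer two of them: the molecules apart, and the pair held together. In electronic energy the step also has a 17.8 kcal/mol barrier, in electronic energy, above the complex of both partners. Counting from the partners' complex instead of the separated molecules adds 11.3 kcal/mol to the electronic barrier. In free energy the pair gives a 19.2 kcal/mol barrier, in free energy, above the partners' complex. The potential stands in for ωB97M-V/def2-TZVPD.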